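I start with what is drawn. The diene is `[CH2:6]=[CH:3]/[CH:2]=[CH:5]\OC`. Its C5 carries a methoxy group, and its other end, C6, is a plain methylene. The partner is `O=C1[CH:8]=[CH:1]CO1`, a five-membered lactone. In it C8 sits next to the carbonyl carbon, and C1 sits next to the ring methylene that is bound to oxygen. C6-C1 forms and C5-C8 forms. That gives `CO[C@@H]1C=CC[C@@H]2COC(=O)[C@@H]21`, a cyclohexene fused to the lactone. The reacting atoms make a ring of six at the saddle point, and the approach is exo.

Now the height of it, from structures alone. The forecaster reasoned that the methoxy group pushes density into the diene. It reasoned that the carbonyl pulls density out of the lactone's double bond. The forecaster judged the two partners matched, and it expected a barrier below that of an unactivated pair. The forecaster thought that the inward methoxy group would add a small penalty. For the reaction energy it reasoned that two pi bonds are traded for two sigma bonds. It expected a strongly favourable step, trimmed by the ring fusion and by the lost conjugation of both partners.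

I fix the convention: barriers are counted from the separated molecules; unless something else is named they are given in electronic energy, in the gas phase, at ωB97M-V/def2-TZVP//B3LYP-D3(BJ)/def2-SVP. For this saddle point the calculation finds a 21.0 kcal/mol barrier in electronic energy above the separated molecules at ωB97M-V/def2-TZVP//B3LYP-D3(BJ)/def2-SVP in the gas phase. On the climb, the blind forecast of 20.0 kcal/mol for the barrier in electronic energy above the separated molecules at ωB97M-V/def2-TZVP//B3LYP-D3(BJ)/def2-SVP in the gas phase was 1.0 kcal/mol too low, which counts as a hit. The blind forecast of -36.0 kcal/mol for the reaction energy in electronic energy between the separate, relaxed molecules of the two sides at ωB97M-V/def2-TZVP//B3LYP-D3(BJ)/def2-SVP in the gas phase was 3.1 kcal/mol too high.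

Next I change the kind of energy, step by step. Vibrations come in: going from electronic energy to electronic energy with zero-point energy at B3LYP-D3(BJ)/def2-SVP in the gas phase raises the barrier, counted from the separated molecules, by 2.1 kcal/mol. The enthalpy of activation is the difference in enthalpy between the saddle point and the starting molecules, thermal terms included. For it the result is a 22.2 kcal/mol barrier in enthalpy above the separated molecules at ωB97M-V/def2-TZVP//B3LYP-D3(BJ)/def2-SVP in the gas phase. Then the free energy, where I find a 37.3 kcal/mol barrier in free energy (low modes after Grimme, 1 atm) above the separated molecules at ωB97M-V/def2-TZVP//B3LYP-D3(BJ)/def2-SVP in the gas phase. With the other standard state it is a 35.4 kcal/mol barrier in free energy (low modes after Grimme, 1 M) above the separated molecules at ωB97M-V/def2-TZVP//B3LYP-D3(BJ)/def2-SVP in the gas phase.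

Now the level, on the same geometries: keeping the structures of the saddle point and of the minima on both sides as B3LYP-D3(BJ)/def2-SVP gave them, the barrier in electronic energy above the separated molecules in the gas phase is 13.6 kcal/mol at B3LYP-D3(BJ)/def2-SVP, 17.6 kcal/mol at M06-2X/6-311+G(d,p), 16.1 kcal/mol at PBE0-D3(BJ)/def2-TZVP, 17.3 kcal/mol at ωB97X-D/def2-SVP and 21.0 kcal/mol at ωB97M-V/def2-TZVP. The medium closes the round. For toluene, going from the gas phase to the SMD (solvation model based on density) continuum model of toluene at B3LYP-D3(BJ)/def2-SVP, in electronic energy, raises the barrier, counted from the separated molecules, by 1.7 kcal/mol. For acetonitrile, going from the gas phase to the SMD (solvation model based on density) continuum model of acetonitrile at B3LYP-D3(BJ)/def2-SVP, in electronic energy, raises the barrier, counted from the separated molecules, by 2.9 kcal/mol.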